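`[CH:2]#[N+:6][NH-:9].c1cncc([C:5]#[CH:4])c1`

Two bonds have to be made: C2-C4 forms and N9-C5 forms. No bond is drawn as broken outright. The partners are `[CH:2]#[N+:6][NH-:9]`, a chain of three heavy atoms with a formal positive charge on N6 and a formal negative charge on N9, and `c1cncc([C:5]#[CH:4])c1`, a pyridine ring that carries an ethynyl group. In the ethynyl group C5 is the carbon joined to the pyridine ring and C4 is the terminal carbon with its hydrogen.

What does the product look like? It is `c1cncc(-[c:5]2[nH:9][n:6][cH:2][cH:4]2)c1`. C2 has bonded to C4 and N9 has bonded to C5, so the three atoms of the chain and the two alkyne carbons now make up a ring of five atoms, with the pyridyl group on C5 next to the nitrogen that bears the hydrogen. The triple bonds of the drawn reactants are gone from the drawing: C2-N6 and C4-C5 both sit inside the new ring.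

What shape do the reacting atoms take on the way? They form a ring of five atoms at the transition state, made up of C2, N6, N9, C5 and C4. Both ends of the chain meet both ends of the alkyne within a single step as written.

Does the path have a resting place between the two closures? As the calculation has it, the path runs in one stage.

Three questions remain. Where along the bond changes does the top of the climb stand? How high is it? And where do the two new bonds stand at that point and at the product end? Answering them calls for conventions. Charges are IAO charges and bond orders are Wiberg bond orders in the IAO basis. For what comes next, energies are given in electronic energy at B3LYP-D3(BJ)/def2-SVP in the gas phase, unless something else is named, and a barrier is counted from the complex of the two partners.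

Where is the top? The computed path shows that the transition state comes at 19% of the stretch of the path in which the bonds change, and judged by how far the bond changes have come, the transition state is early.

What is there to look at in the molecule at that place? The two gaps that must close, one between the carbon ends and one between N9 and the pyridyl-bearing carbon. The computed path has it that at 19% of the stretch of the path in which the bonds change the electronic energy at B3LYP-D3(BJ)/def2-SVP in the gas phase is 11.0 kcal/mol above the complex of the two partners, with C2-C4 at 2.30 Å (bond order 0.24), N9-C5 at 2.50 Å (0.17).

How high is the climb, then? The geometry's own method yields an 11.0 kcal/mol barrier in electronic energy above the complex of the two partners at B3LYP-D3(BJ)/def2-SVP in the gas phase. A single-point energy on the same structures yields a 12.7 kcal/mol barrier in electronic energy above the complex of the two partners at ωB97M-V/def2-TZVP//B3LYP-D3(BJ)/def2-SVP in the gas phase.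

How do the two new bonds proceed beyond the top? Each has a mark of its own on the path: C2-C4 is half changed at 43% of the stretch of the path in which the bonds change, and N9-C5 is half changed at 57% of that stretch.

What remains to look at is the far end, where the five atoms are a closed ring and both contacts have become ring bonds. The things to read there are the two lengths, the two bond orders and the energy of the ring relative to the starting complex: at 99% of the stretch of the path in which the bonds change the electronic energy at B3LYP-D3(BJ)/def2-SVP in the gas phase is 91.1 kcal/mol below the complex of the two partners, with C2-C4 at 1.44 Å (bond order 1.29), N9-C5 at 1.47 Å (1.15).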